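The question: which bonds does the step `COC[C:3]#[N+:8][N-:5][C:7](OC)=[O:2]>>COC[c:3]1[n:8][n:5][c:7](OC)[o:2]1` change, and what size of correction belongs to the energy of that step? In the reactant `COC[C:3]#[N+:8][N-:5][C:7](OC)=[O:2]`, C3 carries a methoxymethyl group, and C7, the carbonyl carbon attached to N5, carries a methoxy group, with O2 as its carbonyl oxygen. The product is `COC[c:3]1[n:8][n:5][c:7](OC)[o:2]1`. The step drawn here, read from left to right, is a ring closure of an N-acyl nitrile imine to a 1,3,4-oxadiazole. The ring closes through the carbonyl oxygen of the alkoxycarbonyl group on nitrogen, not through that group's alkoxy oxygen. The reactant is an open chain with two formal charges, N8 drawn positive and N5 drawn negative; C3-N8 is drawn as a triple bond, C7-O2 as a double bond and N5-C7 as a single bond. The product is a five-membered ring of two carbons, two adjacent nitrogens and one oxygen. The new bond is C3-O2, which joins the carbon of the triple bond to the carbonyl oxygen and closes the ring. Every pair of atoms bonded in the reactant is still bonded in the product, so the step breaks no connection outright. Written with alternating bonds, the ring shows three further changes: C7-O2 drops to a single bond, N5-C7 rises to a double bond, and C3-N8 is a double bond in place of the triple one. N8 and N5 carry formal charges on the reactant side alone. The two reaction energies told here are taken between the reactant and the product, each at its lowest located minimum, as the product side's energy less the reactant side's; the geometries, the harmonic frequencies and the energies all come from one level, B3LYP-D3(BJ)/def2-SVP in the gas phase; throughout this class one molecule becomes another. The electronic reaction energy of this step, -20.6 kcal/mol, becomes -19.3 kcal/mol with zero-point energy: the correction amounts to +1.3 kcal/mol. Every vibration keeps some energy even at absolute zero, its zero-point energy; no molecule is gained or lost here, so the correction reflects stiffer or softer vibrations, not more or fewer of them. Over 14,077 computed steps of every class in which one molecule becomes another (up to 26 non-hydrogen atoms), the middle one of the corrections is 0.0 kcal/mol; four in five stay between -0.9 kcal/mol and +1.8 kcal/mol; where no class is known, nothing is added to the electronic reaction energy; keep a margin of 1.8 kcal/mol. Within the class, over 134 counted steps, the correction has its median at +1.6 kcal/mol; +1.5 kcal/mol to +1.9 kcal/mol holds four of five; this step's own correction lies under that range. With the class known, add 1.6 kcal/mol to a further step's electronic reaction energy to get the one with zero-point energy, with a margin of 0.3 kcal/mol, as far as that range reaches from the median; such a margin covers the correction alone and says nothing of how accurate either reaction energy is. Here the rule by the count of molecules leaves -20.6 kcal/mol as it stands, and the calculation gives -19.3 kcal/mol: a gap of 1.3 kcal/mol, inside that rule's margin of 1.8 kcal/mol. The class's rule, worked likewise: -20.6 kcal/mol plus 1.6 kcal/mol gives -19.0 kcal/mol, 0.3 kcal/mol from the computed -19.3 kcal/mol, inside the class's margin of 0.3 kcal/mol; of the two the class's rule lands nearer; since the class's margin is the longer side of the class's range, a step beyond the end nearer the median can still lie inside that margin. This step's electronic reaction energy is better taken from ωB97M-V/def2-TZVP, which on the same geometries gives -30.3 kcal/mol.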